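`c1ccc(O[C:7](=[CH2:4])[CH2:1][S:5][C:9]#[N:3])cc1>>c1ccc(O[C:7]([CH2:4][N:3]=[C:9]=[S:5])=[CH2:1])cc1`

`COC(=O)C[C:7](=[CH2:4])[CH2:1][S:5][C:9]#[N:3]>>COC(=O)C[C:7]([CH2:4][N:3]=[C:9]=[S:5])=[CH2:1]`

Each of the two reactions drawn here, read from left to right, is a [3,3]-sigmatropic rearrangement of an allylic cyanate or thiocyanate to an isocyanate or isothiocyanate.

The allylic thiocyanate core is common to the phenoxy member and the (methoxycarbonyl)methyl member: a terminal methylene carbon, C4, is double-bonded to C7, and C7 is joined to the methylene carbon C1, which carries the sulfur S5 of a thiocyanate group whose carbon C9 is triple-bonded to N3. In both reactions one bond forms, N3-C4, and one breaks, S5-C1. C7-C4 drops to a single bond, and C1-C7 rises to a double bond. C9-S5 rises to a double bond. N3-C9 is triple as drawn in the reactant and double as drawn in the product. At the transition state the reacting atoms form a ring of six atoms. The one group that is changed sits on C7. As drawn, C7 forms and breaks no bond, and it stands next to C1 and C4, the carbons that do. In the phenoxy member, an oxygen links C7 to a benzene ring; in the (methoxycarbonyl)methyl member, a methylene carbon links C7 to a methyl ester. Each product is an allylic isothiocyanate, with N3 bonded to C4, S5 as the terminal atom of the isothiocyanate group and C1 as a terminal methylene carbon.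

For either member a barrier is the height above the reactant at its lowest located minimum; every barrier below is computed at B3LYP-D3(BJ)/def2-SVP in the gas phase; at 1.0 kcal/mol or less a gap counts as too close to call; each structure is optimised at B3LYP-D3(BJ)/def2-SVP, and the harmonic frequencies are computed on it at the same level; 298.15 K and 1 atm, ideal gas, are the conditions of the free energies.

The phenoxy member comes to a barrier of 21.4 kcal/mol in electronic energy, the (methoxycarbonyl)methyl member to one of 19.9 kcal/mol; between the two lies a gap of 1.5 kcal/mol, the (methoxycarbonyl)methyl member being the lower.

In free energy, the phenoxy member has a barrier of 21.4 kcal/mol and the (methoxycarbonyl)methyl member one of 21.7 kcal/mol; the gap, 0.3 kcal/mol, is too close to call.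

The barriers move by 0.0 kcal/mol for the phenoxy member and by +1.8 kcal/mol for the (methoxycarbonyl)methyl member between electronic energy and free energy; the (methoxycarbonyl)methyl member's barrier less the phenoxy member's makes a gap of -1.5 kcal/mol before the change and of +0.3 kcal/mol after, a move of 1.8 kcal/mol.

Across 206 counted pairs of 148 reactions in this class, a gap moves by 0.4 kcal/mol in the median where a barrier moves by 0.6 kcal/mol (sizes alone), and by 1.1 kcal/mol or less in eight pairs of ten; of the 141 pairs whose gap is called in electronic energy, the order is kept in free energy by 125, turned round by none and too close to call for 16; this pair is one of those counted.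

If a further pair of this class is in question, the estimate of the gap in free energy is the gap in electronic energy, to within 1.1 kcal/mol in eight cases of ten; the barriers themselves move somewhat further: 0.6 kcal/mol in the median against 0.4 kcal/mol, less than twice as far; the 1.1 kcal/mol comes from the spread of the gaps' moves and holds nothing of the error of the harmonic treatment.

For this pair the gap's move is 1.8 kcal/mol: beyond the 1.1 kcal/mol of eight in ten; and the order that is called in electronic energy cannot be called in free energy.

How often such an estimate holds was counted on some computed cases of the class; for further cases it may hold less often.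

Outside that comparison, on the same geometries, the more reliable ωB97M-V/def2-TZVP gives electronic barriers of 30.4 kcal/mol for the phenoxy member and 28.7 kcal/mol for the (methoxycarbonyl)methyl member.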